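The reaction `C[C:4]1([C:5]#[N:2])CCC1>>C[C:4]1([N+:2]#[C-:5])CCC1` and its partner `C1C[CH:4]([C:5]#[N:2])C1>>C1C[CH:4]([N+:2]#[C-:5])C1` are drawn with the same skeleton. A cyano group hangs on C4, a carbon of a four-membered ring. C4-C5 breaks and C4-N2 forms, and the three reacting atoms make a ring of three at the transition state. The product carries the group turned round, with a formal positive charge on N2 and a formal negative charge on C5. The one change sits directly on C4, the atom that takes part in both changing bonds: a methyl group in `CC1(C#N)CCC1`, a hydrogen in `N#CC1CCC1`.

From the structures one would expect the cyano group to pivot through a three-centred arrangement in which C4 should carry positive charge. The forecaster reasoned that the barrier would depend on how well C4 could bear that charge. An alkyl group on C4 was expected to steady the transition state more than the nitrile itself. The forecaster judged that the four-membered ring would act alike in both members. It therefore expected the methyl member to cross more easily, by a gap of the size it thought usual for such a change at a carbon of this kind.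

For the energies a convention is needed: unless something else is named, an energy here is an electronic energy at ωB97M-V/def2-TZVP on geometries from B3LYP-D3(BJ)/def2-SVP in the gas phase, and a barrier is counted from the minimum at the reactant end of the path. On the order of the two barriers, the blind forecast that the methyl member would have the lower barrier holds: the barrier in electronic energy above the minimum at the reactant end of the path at ωB97M-V/def2-TZVP//B3LYP-D3(BJ)/def2-SVP in the gas phase for the methyl member, 56.8 kcal/mol, is lower than that for the hydrogen member, 58.4 kcal/mol. Going from one member to the other, the calculation gives that the barrier in electronic energy above the minimum at the reactant end of the path at ωB97M-V/def2-TZVP//B3LYP-D3(BJ)/def2-SVP in the gas phase of the methyl member lies 1.6 kcal/mol below that of the hydrogen member. On the size of this difference, the blind forecast of 3.0 kcal/mol for the gap by which the methyl member would lie below the other, both barriers taken in electronic energy above the minimum at the reactant end of the path at ωB97M-V/def2-TZVP//B3LYP-D3(BJ)/def2-SVP in the gas phase, came out 1.4 kcal/mol too large, which counts as a hit.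

The two transition states can now be set side by side, bond by bond. The methyl group stands on C4, and the bond that C4 gives up is a natural place to begin. For this bond the calculation gives that C4-C5 at the transition state of the methyl member, 1.85 Å, is longer than C5-C4 at the transition state of the hydrogen member, 1.80 Å. For the bond that C4 takes up, N2-C4 at the transition state of the hydrogen member, 1.87 Å, is shorter than C4-N2 at the transition state of the methyl member, 1.93 Å.

How far the bonds have come is counted in bond orders: the bond orders are of Wiberg's kind, in the IAO basis, at B3LYP-D3(BJ)/def2-SVP. By this count, the mean share of their change in bond order that the two forming and breaking bonds have made at the transition state of the hydrogen member, 46%, and that at the transition state of the methyl member, 46%, are about the same. As to the place of the saddle point on the path, the transition state is central in both members. How evenly the two bonds change is a separate question, and here the synchronicity at the transition state of the methyl member, 0.83, is smaller than that at the transition state of the hydrogen member, 0.89.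

What remains is where the step ends. For the two isocyano products the calculation gives that the reaction energy in electronic energy between the minima at the two ends of the path at ωB97M-V/def2-TZVP//B3LYP-D3(BJ)/def2-SVP in the gas phase for the methyl member, 17.7 kcal/mol, is lower than that for the hydrogen member, 19.1 kcal/mol.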